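Trace the reaction `Clc1ccccc1[N:3]=[N+:5]=[N-:1].O=C1OC(=O)[CH:6]=[CH:2]1>>O=C1OC(=O)[C@H:6]2[N:1]=[N:5][N:3](c3ccccc3Cl)[C@@H:2]12` along its path, and state where the transition state lies and how the forming bonds change.

At the reactant end of the path stand two molecules, `Clc1ccccc1[N:3]=[N+:5]=[N-:1]` and `O=C1OC(=O)[CH:6]=[CH:2]1`. The first is an aryl azide: a benzene ring bearing a chlorine atom and, on the neighbouring ring carbon, a chain of three nitrogen atoms. N3 is the nitrogen attached to that ring, N5 is the central nitrogen with the formal positive charge, and N1 is the terminal nitrogen with the formal negative charge. The second molecule is a ring of five atoms, four carbons and one oxygen, with a carbonyl group on each side of the ring oxygen. C2 and C6 are its two remaining carbons, each bearing one hydrogen and joined to each other by a double bond.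

The product is drawn as `O=C1OC(=O)[C@H:6]2[N:1]=[N:5][N:3](c3ccccc3Cl)[C@@H:2]12`. Two bonds form, N3-C2 and N1-C6, and the atoms N1, N5, N3, C2 and C6 then make up a new ring. In the drawing, N3-N5 drops to a single bond and C2-C6 drops to a single bond. The chlorine-bearing benzene ring stays on N3.

The step drawn here, read from left to right, is a 1,3-dipolar cycloaddition of an azide to an alkene.

Two conventions apply from here on. Unless the sentence names something else, read every energy as electronic energy at B3LYP-D3(BJ)/def2-SVP in the gas phase and every barrier as measured from the complex of the two partners. By bond order is meant the Wiberg bond order in the IAO basis, by charge the IAO charge.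

The pairs of atoms to watch are N3 with C2 and N1 with C6: at 27% of the stretch of the path in which the bonds change, the electronic energy at B3LYP-D3(BJ)/def2-SVP in the gas phase is 12.8 kcal/mol above the complex of the two partners, with N3-C2 at 2.30 Å (bond order 0.14), N1-C6 at 2.39 Å (0.13).

Where does the transition state lie? The transition state lies at 53% of the stretch of the path in which the bonds change. How high does it stand? The climb to it comes to a barrier of 18.2 kcal/mol at B3LYP-D3(BJ)/def2-SVP in the gas phase, in electronic energy, above the complex of the two partners. Beside that figure stands a barrier of 20.2 kcal/mol at ωB97M-V/def2-TZVP//B3LYP-D3(BJ)/def2-SVP in the gas phase, in electronic energy, above the complex of the two partners.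

How far have the two forming bonds come at that saddle point? At the transition state the two forming bonds stand, on average, at 41% of their change in bond order; under 40% counts as early and over 60% as late, so it is central; the per cent of the stretch measures something else, the place on the way. Which of N1-C6 and N3-C2 has come further there? N1-C6 and N3-C2 are about equally far along at the transition state.

Do these two bonds change together or one after the other? Along the path N1-C6 and N3-C2 change together. Along the path the bonds change in one stage. By what point of the stretch has each made half of its change? N3-C2 has made half of its change by 60% of the stretch of the path in which the bonds change, and N1-C6 has made half of its change by 60% of that stretch.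

Then the atoms to look at are once more N3 with C2 and N1 with C6: at 98% of the stretch of the path in which the bonds change, the electronic energy at B3LYP-D3(BJ)/def2-SVP in the gas phase is 5.4 kcal/mol below the complex of the two partners, with N3-C2 at 1.55 Å (bond order 0.89), N1-C6 at 1.58 Å (0.91). At 98% of that stretch the path is not yet at its end: the energy there lies 4.9 kcal/mol above the minimum at the product end of the path. The step as drawn comes with a -10.3 kcal/mol reaction energy at B3LYP-D3(BJ)/def2-SVP in the gas phase, in electronic energy, between the minima at the two ends of the path.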